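In `[N-:8]=[N+:2]=[O:1].C/[CH:6]=[CH:4]/C1OCCO1>>C[C@@H:6]1[N:8]=[N:2][O:1][C@H:4]1C1OCCO1`, the bonds to make are O1-C4 and N8-C6, and no link between two atoms is broken outright. As drawn, from left to right, this step is a 1,3-dipolar cycloaddition of nitrous oxide to an alkene.

Notes on the left side. Nitrous oxide, `[N-:8]=[N+:2]=[O:1]`, is a chain of three atoms with N2 in the centre, N8 at one end and O1 at the other. As drawn, N2 has a formal plus charge, N8 a formal minus charge, and O1 no formal charge. The alkene partner, `C/[CH:6]=[CH:4]/C1OCCO1`, has a trans double bond between C4 and C6. C6 carries a methyl group and one hydrogen. C4 carries one hydrogen and a dioxolane ring, attached through the ring carbon that sits between the two ring oxygens.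

Now the right side. The product, `C[C@@H:6]1[N:8]=[N:2][O:1][C@H:4]1C1OCCO1`, is one neutral molecule with a new ring of five atoms, running O1, N2, N8, C6, C4 and back to O1. Its one double bond is between N2 and N8. O1-N2 drops to a single bond, and C4-C6 drops to a single bond. Both formal charges are gone. C4 and C6 are now drawn as stereocentres.

Reaction energies are differences between the separate, relaxed molecules of the two sides; one set of geometries, optimised at B3LYP-D3(BJ)/def2-SVP, serves both levels; the comparison is of electronic energies in the gas phase. This step's reaction energy reads -10.9 kcal/mol at B3LYP-D3(BJ)/def2-SVP and -6.5 kcal/mol at B3LYP-D3(BJ)/def2-TZVP: a shift of +4.4 kcal/mol. For this class (284 counted steps), the median shift is +4.0 kcal/mol and eight of ten fall between +3.4 kcal/mol and +4.7 kcal/mol; among those counted, this step lies inside that span. With a further step of this class in hand, its reaction energy at B3LYP-D3(BJ)/def2-SVP plus 4.0 kcal/mol stands for the one at B3LYP-D3(BJ)/def2-TZVP; 0.7 kcal/mol is the margin, that span's farthest reach from its median; it is the shift's spread that the margin measures: how near either level comes to the true value is another matter. This step by the rule: -10.9 kcal/mol plus 4.0 kcal/mol comes to -6.9 kcal/mol, where B3LYP-D3(BJ)/def2-TZVP gives -6.5 kcal/mol, a gap of 0.4 kcal/mol, inside the margin; without the median shift the two values lie 4.4 kcal/mol apart.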